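Both partners can be read from their drawn structures. The nitrone `CC[N+:5](=[CH2:2])[O-:1]` has an ethyl group on N5, and N5 is bonded to the two atoms C2 and O1. C2 is a methylene end, joined to N5 by a double bond, and O1 is joined to N5 by a single bond. N5 carries the formal positive charge and O1 the formal negative charge. In the alkyne `Clc1cccc([C:9]#[CH:7])c1`, C7 is the terminal carbon and bears one hydrogen, while C9 bears the aromatic ring, which has its chlorine meta to the alkyne.

The reaction as drawn is `CC[N+:5](=[CH2:2])[O-:1].Clc1cccc([C:9]#[CH:7])c1>>CC[N:5]1[CH2:2][CH:7]=[C:9](c2cccc(Cl)c2)[O:1]1`. As drawn, from left to right, this step is a 1,3-dipolar cycloaddition of a nitrone to an alkyne.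

Two bonds form, C2-C7 and O1-C9: the methylene end joins the terminal alkyne carbon, and the oxygen joins the carbon that bears the aromatic ring. C2-N5 drops to a single bond, and C7-C9 goes from a triple to a double bond. The product `CC[N:5]1[CH2:2][CH:7]=[C:9](c2cccc(Cl)c2)[O:1]1` contains a five-membered ring. Going round it, N5 is bonded to C2, C2 to C7, C7 to C9, C9 to O1 and O1 back to N5. The ethyl group stays on N5 and the aromatic ring stays on C9.

Two conventions apply from here on. Unless the sentence names something else, read every energy as electronic energy at B3LYP-D3(BJ)/def2-SVP in the gas phase and every barrier as measured from the complex of the two partners. Bond orders are Wiberg bond orders in the IAO basis.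

The atom pairs to look at on the path are C2 with C7 and O1 with C9. Once 25% of the stretch of the path in which the bonds change lies behind, the electronic energy at B3LYP-D3(BJ)/def2-SVP in the gas phase has come to 12.7 kcal/mol above the complex of the two partners; C2-C7 measures 2.26 Å (bond order 0.24), O1-C9 measures 2.38 Å (0.15). Where does the transition state for forming C2-C7 and O1-C9 lie? The transition state lies at 36% of the stretch of the path in which the bonds change. How far have the bond changes come at that point? Judged by how far the bond changes have come at the transition state, 31% on average (under 40% early, over 60% late), the transition state is early; the per cent of the stretch says where it lies on the way, which is another measure. How high is the barrier for joining C2 to C7 and O1 to C9? The calculation arrives at a 14.1 kcal/mol barrier at B3LYP-D3(BJ)/def2-SVP in the gas phase, in electronic energy, above the complex of the two partners. Next to it stands a 17.8 kcal/mol barrier at ωB97M-V/def2-TZVP//B3LYP-D3(BJ)/def2-SVP in the gas phase, in electronic energy, above the complex of the two partners.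

Do C2-C7 and O1-C9 change together or one after the other? Along the path C2-C7 changes before O1-C9. Where on the stretch does each of the two reach the midpoint of its change? C2-C7 has made half of its change by 42% of the stretch of the path in which the bonds change, and O1-C9 has made half of its change by 65% of that stretch.

The bonds to look at now are C2-C7 and O1-C9. Once 99% of the stretch of the path in which the bonds change lies behind, the electronic energy at B3LYP-D3(BJ)/def2-SVP in the gas phase has come to 29.6 kcal/mol below the complex of the two partners; C2-C7 measures 1.53 Å (bond order 0.99), O1-C9 measures 1.46 Å (0.96). From the point at 99% of that stretch the energy has 13.7 kcal/mol yet to fall to the minimum at the product end of the path. The calculation gives a -43.3 kcal/mol reaction energy at B3LYP-D3(BJ)/def2-SVP in the gas phase, in electronic energy, between the minima at the two ends of the path.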